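On one side stands `C[CH2:3][B:1]1OCCO1`: an ethyl group sits on B1 through its methylene carbon C3, and B1 also carries the two oxygens of a five-membered ring. On the other side stands `C1COC([C:7](=[O:2])[OH:9])O1`: C7 is a carboxyl carbon bearing the carbonyl oxygen O2 and the hydroxyl oxygen O9. O9 carries H9, and C7 is attached to a ring carbon that lies between the two oxygens of a second five-membered ring.

What happens when these two molecules meet? The step as drawn is `C[CH2:3][B:1]1OCCO1.C1COC([C:7](=[O:2])[OH:9])O1>>C[CH3:3].C1COC([C:7]([O:2][B:1]2OCCO2)=[O:9])O1`. As drawn, from left to right, this step is a protonolysis of a carbon-boron bond by a carboxylic acid through a six-membered ring. Two bonds form, B1-O2 and C3-H9, and two break, B1-C3 and H9-O9. C7-O2 drops to a single bond, and O9-C7 rises to a double bond. The ethyl group leaves as `CC`, and the boron ring ends up on the carboxyl group in `O=C(OB1OCCO1)C1OCCO1`.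

Where do the structures come from? The saddle point and the minima on both sides were optimised at B3LYP-D3(BJ)/def2-SVP, and at the saddle point the reacting atoms form a ring of six atoms. Every other level here is a single point on those geometries.

How high is the barrier? One convention comes ahead of the energies: what follows is electronic energy at B3LYP-D3(BJ)/def2-SVP in the gas phase, with each barrier counted from the separated molecules, wherever nothing else is named. Reaching the saddle point costs a 20.5 kcal/mol barrier above the separated molecules, in electronic energy at B3LYP-D3(BJ)/def2-SVP in the gas phase. For the whole step the calculation gives a reaction energy that comes to -21.2 kcal/mol between the separate, relaxed molecules of the two sides, in electronic energy at B3LYP-D3(BJ)/def2-SVP in the gas phase.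

What does M06-2X/6-31G(d) make of these geometries? On the same geometries the calculation yields a 21.7 kcal/mol barrier above the separated molecules, in electronic energy at M06-2X/6-31G(d)//B3LYP-D3(BJ)/def2-SVP in the gas phase. For the two sides of the step it yields a reaction energy that comes to -24.8 kcal/mol between the separate, relaxed molecules of the two sides, in electronic energy at M06-2X/6-31G(d)//B3LYP-D3(BJ)/def2-SVP in the gas phase. Set against B3LYP-D3(BJ)/def2-SVP, M06-2X/6-31G(d)//B3LYP-D3(BJ)/def2-SVP raises the barrier, counted from the separated molecules, by 1.2 kcal/mol; both barriers are in electronic energy in the gas phase.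

Now the other basis set: what comes out at M06-2X/def2-TZVP? The saddle point stands at a 24.4 kcal/mol barrier above the separated molecules, in electronic energy at M06-2X/def2-TZVP//B3LYP-D3(BJ)/def2-SVP in the gas phase. The two sides of the step are separated by a reaction energy that comes to -20.9 kcal/mol between the separate, relaxed molecules of the two sides, in electronic energy at M06-2X/def2-TZVP//B3LYP-D3(BJ)/def2-SVP in the gas phase. Set against B3LYP-D3(BJ)/def2-SVP, M06-2X/def2-TZVP//B3LYP-D3(BJ)/def2-SVP raises the barrier, counted from the separated molecules, by 3.9 kcal/mol; both barriers are in electronic energy in the gas phase.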